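`C[Si](C)(C)C[C@H:3]1[CH:1]=[CH:8][CH2:9]1>>C[Si](C)(C)C/[CH:3]=[CH:1]/[CH:8]=[CH2:9]`

`CC(C)(C)O[C@H:3]1[CH:1]=[CH:8][CH2:9]1>>CC(C)(C)O/[CH:3]=[CH:1]/[CH:8]=[CH2:9]`

The two reactions drawn here belong to one class: read from left to right, each is an electrocyclic ring opening of a cyclobutene.

Single change between the two structures: the group on C3. The (trimethylsilyl)methyl member carries a methylene there, and that carbon holds a silicon with three methyl groups; the tert-butoxy member has an oxygen on C3, and that oxygen holds a tert-butyl group. The rest of the drawings is shared. Each reactant is a four-membered carbon ring, with ring atoms C3, C1, C8 and C9, a double bond at C1-C8, and C9 as the ring methylene. In both members C3-C9 breaks and the ring opens; no new pair of atoms gets bonded. C1-C8 drops to a single bond. C3-C1 rises to a double bond, and C8-C9 rises to a double bond. The changed group sits directly on C3, one end of the bond that breaks. Products: open-chain dienes, with C9 a methylene end and the group and C8 trans across C3-C1.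

The two barriers have one kind of zero: the reactant at its lowest located minimum; the energies in both media rest on the geometries optimised in the gas phase; no lower barrier is named where the two lie within 1.0 kcal/mol; the kind of energy and the level stay the same throughout: electronic energy, at B3LYP-D3(BJ)/def2-SVP.

In the gas phase the barrier is 30.3 kcal/mol for the (trimethylsilyl)methyl member and 23.4 kcal/mol for the tert-butoxy member; the tert-butoxy member's is the lower by 6.9 kcal/mol.

The barriers in a conductor-like polarizable continuum model of toluene are 30.1 kcal/mol for the (trimethylsilyl)methyl member and 23.3 kcal/mol for the tert-butoxy member, a gap of 6.8 kcal/mol with the tert-butoxy member as the lower.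

The (trimethylsilyl)methyl member's barrier moves by -0.2 kcal/mol from the gas phase to the conductor-like model of toluene, the tert-butoxy member's by -0.1 kcal/mol; taken as the tert-butoxy member's barrier less the (trimethylsilyl)methyl member's, the gap is -6.9 kcal/mol in the gas phase and -6.8 kcal/mol in the conductor-like model of toluene, a move of 0.1 kcal/mol.

Taking the counted pairs of the class together, 177 pairs of 120 reactions, a gap moves by 0.1 kcal/mol in the median where a barrier moves by 0.1 kcal/mol (sizes alone), and by 0.2 kcal/mol or less in eight pairs of ten; of the 110 pairs whose gap is called in the gas phase, the order is kept in the conductor-like model of toluene by 108, turned round by none and too close to call for 2; this pair is among those counted.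

With a further pair of the class in view, carry the gap over from the gas phase to the conductor-like model of toluene unchanged and allow 0.2 kcal/mol, which covers eight cases of ten; a barrier by itself moves by 0.1 kcal/mol in the median, no further than a gap (0.1 kcal/mol); how true the continuum model is lies outside these numbers.

This pair's own move of the gap, 0.1 kcal/mol, lies within the 0.2 kcal/mol of eight in ten; and the order stands: the lower barrier is the tert-butoxy member's in the gas phase and in the conductor-like model of toluene.

How often such an estimate holds was counted on some computed cases of the class; for further cases it may hold less often.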